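`C[S@@:2](=[O:8])[CH2:4][CH2:7]C(=O)C(F)(F)F`

The bonds to be made and broken join H7, O8, C7, C4 and S2 in the reaction as drawn: `C[S@@:2](=[O:8])[CH2:4][CH2:7]C(=O)C(F)(F)F>>C[S:2][OH:8].O=C(C(F)(F)F)[CH:7]=[CH2:4]`. The step drawn here, read from left to right, is a sulfoxide syn elimination. On the left stands one molecule, an open chain that holds both a sulfoxide and a ketone. Its sulfur, S2, is drawn as a stereocentre and carries a methyl group. The chain attached to S2 consists of the methylene carbon C4, then the methylene carbon C7, then the ketone carbonyl, and a trifluoromethyl group stands on the carbonyl carbon. H7 is one of the hydrogens on C7, and C4 lies between C7 and S2. On the right stand two molecules. One is methanesulfenic acid, which holds S2, O8 and H7. The other is trifluoromethyl vinyl ketone, which holds C4 and C7. One bond is new on the product side: H7-O8, which makes O8 a hydroxyl oxygen. Two bonds are gone: H7-C7, and C4-S2, which joined the sulfur to the chain. C7-C4 rises to a double bond, with C4 as the terminal methylene of the alkene and C7 attached to the ketone carbonyl. The sulfur-oxygen bond is drawn double on the left and single on the right, and the sulfur of the acid is drawn with no stereocentre. All three species are drawn without formal charges. The geometries, the harmonic frequencies and the energies all come from one level, B3LYP-D3(BJ)/def2-SVP in the gas phase; the class is one in which one molecule becomes two; both reaction energies are differences between the separate, relaxed molecules of the two sides, product side less reactant side. In electronic energy the reaction energy is 13.8 kcal/mol, with zero-point energy 10.9 kcal/mol: this step's correction comes to -2.9 kcal/mol. Zero-point energy is what vibrations hold even at absolute zero; where one molecule splits, some of its vibrations turn into translation and rotation of the two parts, which takes from the product side's zero-point energy. Leaving the class aside and counting all 8,144 computed steps in which one molecule becomes two, none larger than 24 non-hydrogen atoms, the median of the corrections is -3.8 kcal/mol and four in five fall between -5.0 kcal/mol and -2.4 kcal/mol; for a step whose class is not counted, that gives: electronic reaction energy less 3.8 kcal/mol, margin 1.4 kcal/mol. Among 93 counted steps of this class the median correction is -2.9 kcal/mol; -3.2 kcal/mol to -2.5 kcal/mol holds four in five; the step told here stands inside that range. With the class known, take 2.9 kcal/mol off a further step's electronic reaction energy to get the one with zero-point energy, with a margin of 0.4 kcal/mol, as far as that range reaches from the median; a margin here is on the correction alone, not on the reaction energy's own accuracy. The coarser rule, worked on this step, gives 10.0 kcal/mol where the calculation has 10.9 kcal/mol: 0.9 kcal/mol apart, inside the coarser rule's margin of 1.4 kcal/mol. With the class's median, 13.8 kcal/mol less 2.9 kcal/mol, the estimate for this step, 10.9 kcal/mol, meets the computed value to the tenth; of the two the class's rule lands nearer.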